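The forecaster saw the structures, the bonds that change, the level, the medium and what was asked, and not one number of the calculation: no energy, no length, no bond order. These are the same structures I start from, so I write them down before anything else.

The step as drawn: `C/[N:2]=[C:1](\C)[O:5][c:7]1ccc(Br)cc1>>C[N:2]([C:1](C)=[O:5])[c:7]1ccc(Br)cc1`.

As drawn, from left to right, this step is a Chapman rearrangement.

Reading the left side: C7 belongs to the bromophenyl ring and is bonded to O5, O5 is bonded to C1, and C1 carries a methyl group and a double bond to N2, which has its own methyl group. Reading the right side: C7 now sits on N2, so N2 has three carbon neighbours, namely its methyl group, C1 and C7. C7-N2 forms and C7-O5 breaks. O5-C1 rises to a double bond and C1-N2 drops to a single bond. The bromine stands para to C7 on both sides. Three questions come out of that drawing: how high the barrier is, how long the two changing bonds at C7 are at the saddle point, and where along the way that saddle point lies.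

The forecaster pictured the aryl group moving from O5 to N2 with C1, N2, O5 and C7 all close together. It reasoned that the lone pair on N2 would attack C7 while the bond to O5 loosened. The forecaster thought that C7 would have to pyramidalize and pass negative charge into the ring. It expected the bromine to help slightly by stabilizing that charge. The forecaster judged that disturbing the ring at C7 would make the step intrinsically demanding. It argued that the new amide carbonyl would supply a strong driving force, and that only part of it would be felt at the saddle point. The forecaster concluded that these costs would set the barrier.

For the geometry, the forecaster reasoned that N2 and O5 would act as similar donors, so C7 should sit about midway between them. It expected the two bond lengths to be comparable, with C7-O5 slightly the longer. A central transition state was what it expected from that.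

Now the calculation. What follows is electronic energy at B3LYP-D3(BJ)/def2-SVP in the gas phase wherever nothing else is named, with each barrier counted from the reactant at its lowest located minimum. The path has a single stage. The calculation puts the step at a 40.1 kcal/mol barrier in electronic energy above the reactant at its lowest located minimum at B3LYP-D3(BJ)/def2-SVP in the gas phase. The blind forecast of 39.0 kcal/mol for the barrier in electronic energy above the reactant at its lowest located minimum at B3LYP-D3(BJ)/def2-SVP in the gas phase was 1.1 kcal/mol too low, which counts as a hit. Across the whole step there is a reaction energy of -20.8 kcal/mol in electronic energy between the separate, relaxed molecules of the two sides at B3LYP-D3(BJ)/def2-SVP in the gas phase.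

On to the geometry. The new bond ends up as C7-N2 measuring 1.42 Å at the product end of the path, and the saddle point has C7-N2 measuring 1.81 Å at the transition state. The forecast of 1.95 Å for C7-N2 was 0.14 Å too long, which counts as a hit. The breaking bond starts from C7-O5 measuring 1.38 Å at the reactant end of the path and reaches C7-O5 measuring 1.69 Å at the transition state. The forecast of 2.00 Å for C7-O5 was 0.31 Å too long. The guess that C7-O5 would be slightly the longer bond does not hold: at the saddle point it is shorter than C7-N2.

Lengths are one measure of the saddle point, and bond orders are the other. By bond order is meant the Wiberg bond order in the IAO basis, by charge the IAO charge. The optimised saddle point has C7-N2 with a bond order of 0.52 at the transition state and C7-O5 with a bond order of 0.59. Around C1 the same point has O5-C1 with a bond order of 1.26 and C1-N2 with a bond order of 1.56. How far along is that? C7-N2 has covered 50% of the way to its product bond order, and C7-O5 has covered 41% of the way to its product bond order. The two forming and breaking bonds have made 45% of their change in bond order on average. The blind forecast that the transition state would be central holds: the saddle point is central.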